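The imine `C[C:2](C)=[N:6]c1ccccc1Cl` bears two methyl groups on its carbon C2 and an ortho-chlorophenyl ring on its nitrogen N6, and C2 carries no hydrogen. The chlorine stands on the ring carbon next to the one bonded to N6. In the alcohol `[CH3:3][OH:4]`, which is methanol, C3 bears three hydrogens, H3 among them, and the one other group on C3 is the hydroxyl group, O4 with its hydrogen H4. Neither molecule carries a formal charge. The reaction as drawn is `[CH3:3][OH:4].C[C:2](C)=[N:6]c1ccccc1Cl>>[CH2:3]=[O:4].C[CH:2](C)[NH:6]c1ccccc1Cl`. As drawn, from left to right, this step is an uncatalysed transfer of two hydrogens from an alcohol to an imine.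

Both hydrogens that change partners come from the alcohol, one from its carbon and one from its oxygen, and they go to the two atoms of the imine linkage. The H3-C3 and O4-H4 bonds break. The C3-O4 bond rises to a double bond, and C3 is left with two hydrogens. On the imine side, the C2-N6 bond drops to a single bond. The methyl groups, the ring and its chlorine stay as drawn: none of their bonds is made or broken. H3-C2 and H4-N6 are the new bonds: `C[CH:2](C)[NH:6]c1ccccc1Cl` is a secondary amine whose C2 now bears the former H3 as well as its two methyl groups and whose N6 bears the former H4 as well as the ring, and `[CH2:3]=[O:4]` is formaldehyde, with O4 carrying no hydrogen.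

Barriers from the separated molecules, in electronic energy, in the gas phase, on geometries optimised at B3LYP-D3(BJ)/def2-SVP. Between M06-2X/def2-TZVP and ωB97M-V/def2-TZVP this step's barrier moves by -0.4 kcal/mol: from 31.5 kcal/mol to 31.1 kcal/mol. Over 76 steps of the class, computed alike, that change has a median of -0.2 kcal/mol; its middle eight tenths run from -0.6 kcal/mol to +0.1 kcal/mol: this step lies inside that span. A small median move, -0.2 kcal/mol: what counts on a next step of this class computed alike is the allowance, 0.4 kcal/mol around the barrier at M06-2X/def2-TZVP with the median added: it held in eight of ten or more of these steps. On this step itself 31.5 kcal/mol with the median added gives 31.3 kcal/mol, 0.2 kcal/mol from the 31.1 kcal/mol at ωB97M-V/def2-TZVP: within that allowance; taken as it is, the barrier at M06-2X/def2-TZVP misses that at ωB97M-V/def2-TZVP by 0.4 kcal/mol; this step is itself among the 76 steps counted.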